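`FC(F)[CH2:3][OH:8].COC(OC)[C:5](C(F)F)=[O:2]`

Notes to self on one hydrogen-shuffling step. On the alcohol side, C3 carries a difluoromethyl group, the hydroxyl oxygen O8 and the hydrogen H3, and H8 is bonded to O8. On the carbonyl side, C5 is double-bonded to O2 and flanked by another difluoromethyl group and a carbon bearing two methoxy groups. The step as drawn: `FC(F)[CH2:3][OH:8].COC(OC)[C:5](C(F)F)=[O:2]>>FC(F)[CH:3]=[O:8].COC(OC)[C@@H:5](C(F)F)[OH:2]`. As drawn, from left to right, this step is an uncatalysed transfer of two hydrogens from an alcohol to a carbonyl group.

Reading the drawing bond by bond: H3-C5 and H8-O2 form, while H3-C3 and O8-H8 break. C3-O8 rises to a double bond and C5-O2 drops to a single bond. Open for now: how high is the saddle point that connects the two sides? And once the kind of energy, the level and the medium are allowed to vary, which number counts as the barrier?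

The setting, unless another is named: electronic energy, ωB97M-V/def2-TZVP//B3LYP-D3(BJ)/def2-SVP, the gas phase, with a barrier measured from the separated molecules. The calculation gives a barrier that comes to 28.1 kcal/mol in electronic energy above the separated molecules at ωB97M-V/def2-TZVP//B3LYP-D3(BJ)/def2-SVP in the gas phase.

Now up the ladder of energy kinds, same saddle point throughout. The next rung brings a barrier that comes to 24.8 kcal/mol in electronic energy with zero-point energy above the separated molecules at ωB97M-V/def2-TZVP//B3LYP-D3(BJ)/def2-SVP in the gas phase. One rung on, the optimised structures yield a barrier that comes to 24.3 kcal/mol in enthalpy above the separated molecules at ωB97M-V/def2-TZVP//B3LYP-D3(BJ)/def2-SVP in the gas phase. Then comes a barrier that comes to 37.8 kcal/mol in free energy (harmonic, 1 atm) above the separated molecules at ωB97M-V/def2-TZVP//B3LYP-D3(BJ)/def2-SVP in the gas phase. The same comparison can be made on the geometry's own footing: going from electronic energy to free energy (harmonic, 1 atm) at B3LYP-D3(BJ)/def2-SVP in the gas phase raises the barrier, counted from the separated molecules, by 9.7 kcal/mol.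

Note on the low modes. The treatment after Grimme gives each vibration an entropy between that of a harmonic oscillator and that of a free rotor, closer to the rotor the softer the vibration, while zero-point energy and enthalpy stay harmonic. With that treatment in place, the saddle point has a barrier that comes to 38.8 kcal/mol in free energy (low modes after Grimme, 1 atm) above the separated molecules at ωB97M-V/def2-TZVP//B3LYP-D3(BJ)/def2-SVP in the gas phase.

The standard state is the last switch on this ladder. The harmonic route now ends at a barrier that comes to 35.9 kcal/mol in free energy (harmonic, 1 M) above the separated molecules at ωB97M-V/def2-TZVP//B3LYP-D3(BJ)/def2-SVP in the gas phase. The route after Grimme ends at a barrier that comes to 36.9 kcal/mol in free energy (low modes after Grimme, 1 M) above the separated molecules at ωB97M-V/def2-TZVP//B3LYP-D3(BJ)/def2-SVP in the gas phase.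

Next question: what do other levels make of the very same geometries? With the saddle point and the minima on both sides kept as optimised at B3LYP-D3(BJ)/def2-SVP, the barrier in electronic energy above the separated molecules in the gas phase comes to 16.4 kcal/mol at B3LYP-D3(BJ)/def2-SVP, 23.4 kcal/mol at M06-2X/6-31G(d), 14.7 kcal/mol at PBE0-D3(BJ)/def2-SVP, 27.8 kcal/mol at ωB97X-D/def2-TZVP and 28.1 kcal/mol at ωB97M-V/def2-TZVP. Each shift on its own now. With B3LYP-D3(BJ)/def2-SVP as the reference, M06-2X/6-31G(d)//B3LYP-D3(BJ)/def2-SVP gives a barrier, counted from the separated molecules, that is 7.0 kcal/mol higher, in electronic energy in the gas phase. Then, with B3LYP-D3(BJ)/def2-SVP as the reference, PBE0-D3(BJ)/def2-SVP//B3LYP-D3(BJ)/def2-SVP gives a barrier, counted from the separated molecules, that is 1.7 kcal/mol lower, in electronic energy in the gas phase. And with B3LYP-D3(BJ)/def2-SVP as the reference, ωB97X-D/def2-TZVP//B3LYP-D3(BJ)/def2-SVP gives a barrier, counted from the separated molecules, that is 11.4 kcal/mol higher, in electronic energy in the gas phase.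

Solvent shifts come last, four continuum models in all. Going from the gas phase to a conductor-like polarizable continuum model of acetonitrile at B3LYP-D3(BJ)/def2-SVP, in electronic energy, raises the barrier, counted from the separated molecules, by 2.7 kcal/mol, and going from the gas phase to the SMD (solvation model based on density) continuum model of acetonitrile at B3LYP-D3(BJ)/def2-SVP, in electronic energy, raises the barrier, counted from the separated molecules, by 2.2 kcal/mol. Likewise, going from the gas phase to a conductor-like polarizable continuum model of toluene at B3LYP-D3(BJ)/def2-SVP, in electronic energy, raises the barrier, counted from the separated molecules, by 1.6 kcal/mol, and going from the gas phase to the SMD (solvation model based on density) continuum model of toluene at B3LYP-D3(BJ)/def2-SVP, in electronic energy, raises the barrier, counted from the separated molecules, by 1.3 kcal/mol.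

Where does the step lead? The path ends with a reaction energy of 3.1 kcal/mol in electronic energy between the minima at the two ends of the path at ωB97M-V/def2-TZVP//B3LYP-D3(BJ)/def2-SVP in the gas phase. The geometry's own level has a reaction energy of 3.3 kcal/mol in electronic energy between the minima at the two ends of the path at B3LYP-D3(BJ)/def2-SVP in the gas phase.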